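Let me read the structures. The nitrile oxide is `C[C:4]#[N+:1][O-:6]` in the methyl member and `[CH:4]#[N+:1][O-:6]` in the hydrogen member. The alkene is the same in both: `[CH2:9]=[CH:7]COC`. C4 is the carbon end of the nitrile oxide, bonded to N1, and N1 is bonded to O6. C7 is the internal alkene carbon and carries the methoxymethyl arm. C9 is the terminal methylene. Two bonds form: C4-C7 and O6-C9. C7-C9 drops to a single bond, and C4-N1 drops from a triple to a double bond. So a ring of five atoms closes, through C4, N1, O6, C9 and C7. The products are `COC[C@H]1CON=C1C` and `COC[C@@H]1C=NOC1`.

One thing differs. C4 carries a methyl group in one member and a hydrogen in the other. That group sits directly on an atom that gains a bond. I keep the alkene fixed in my mind and look only at C4.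

Now the forecaster's view. The forecaster reasoned that a methyl group on C4 would stabilise the linear nitrile oxide. It argued that the dipole with a hydrogen on C4 should bend more cheaply. It assumed that this bending cost would be the largest part of the barrier. The forecaster expected a methyl group on C4 to have to clear the arm on C7, and it reasoned that this would add to the barrier of the methyl member. The forecaster concluded that the hydrogen member would have the lower barrier, and it guessed a size for the gap.

What follows is electronic energy at ωB97M-V/def2-TZVP on geometries from B3LYP-D3(BJ)/def2-SVP in the gas phase wherever nothing else is named, with each barrier counted from the separated molecules. On the direction: the blind forecast that the hydrogen member would have the lower barrier does not hold: the barrier in electronic energy above the separated molecules at ωB97M-V/def2-TZVP//B3LYP-D3(BJ)/def2-SVP in the gas phase for the methyl member, 13.6 kcal/mol, is lower than that for the hydrogen member, 15.2 kcal/mol. The blind forecast of 2.5 kcal/mol for the gap by which the hydrogen member would lie below the other, both barriers taken in electronic energy above the separated molecules at ωB97M-V/def2-TZVP//B3LYP-D3(BJ)/def2-SVP in the gas phase, came out 4.1 kcal/mol too large. I take one figure from the calculation for the change on C4: the barrier in electronic energy above the separated molecules at ωB97M-V/def2-TZVP//B3LYP-D3(BJ)/def2-SVP in the gas phase of the methyl member lies 1.6 kcal/mol below that of the hydrogen member.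

Next, each transition state. The group sits on C4. The bond to ask about is C4-C7, and then O6-C9. Bond orders are Wiberg bond orders in the IAO basis, at B3LYP-D3(BJ)/def2-SVP. How far have these two bonds come? The two members are about the same in the mean share of their change in bond order that the two forming bonds have made, the share of its change in bond order that C4-C7 has made and the share of its change in bond order that O6-C9 has made, all at the transition state. Where on the path does each saddle point stand? The transition state is early in both members. How evenly do the bonds change? The calculation has a synchronicity of 0.92 at the transition state of the methyl member and a synchronicity of 0.87 at the transition state of the hydrogen member.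

Where does the step end? The reaction energy in electronic energy between the separate, relaxed molecules of the two sides at ωB97M-V/def2-TZVP//B3LYP-D3(BJ)/def2-SVP in the gas phase for the hydrogen member, -49.2 kcal/mol, and that for the methyl member, -48.9 kcal/mol, are about the same. One more pair of barriers remains. The barrier in electronic energy above the separated molecules at B3LYP-D3(BJ)/def2-SVP in the gas phase for the hydrogen member, 10.8 kcal/mol, is higher than that for the methyl member, 9.1 kcal/mol.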